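I begin with the ring of reacting atoms, and I read it off the drawing: `CS[C:6](=[S:7])[O:1][C@@:5]1(C(C)=O)CCCC[CH2:2]1>>CS[C:6]([SH:7])=[O:1].CC(=O)[C:5]1=[CH:2]CCCC1`. At the saddle point that ring holds six atoms: S7, H2, C2, C5, O1 and C6. I walk round it. The H2-S7 bond forms. The C2-H2 bond breaks. The C5-O1 bond breaks. C2-C5 rises to a double bond. O1-C6 rises to a double bond. C6-S7 drops to a single bond. C5 carries the acetyl group, and that group stays on C5 in the ring product. The step drawn here, read from left to right, is a Chugaev elimination. The shape at the saddle point is s-cis: the carbonyl group on C5 has its oxygen on the same side of its bond to C5 as the forming double bond C2-C5.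

The saddle point and the minima on both sides were optimised at B3LYP-D3(BJ)/def2-SVP. Every other level here is a single point on those geometries. So I have three questions. How high is the barrier? How far does that number differ from level to level? On which side of zero does the reaction energy fall at each level?

I fix the convention now: barriers are counted from the reactant at its lowest located minimum; unless something else is named they are given in electronic energy, in the gas phase, at B3LYP-D3(BJ)/def2-SVP. The step has a 23.5 kcal/mol barrier in electronic energy above the reactant at its lowest located minimum at B3LYP-D3(BJ)/def2-SVP in the gas phase. For the reaction as a whole I get a 2.6 kcal/mol reaction energy in electronic energy between the separate, relaxed molecules of the two sides at B3LYP-D3(BJ)/def2-SVP in the gas phase.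

I take the levels by name now. The next one shares its functional with the geometry's own level and has another basis set. It gives a 23.0 kcal/mol barrier in electronic energy above the reactant at its lowest located minimum at B3LYP-D3(BJ)/6-31G(d)//B3LYP-D3(BJ)/def2-SVP in the gas phase. The reaction comes out with a 3.9 kcal/mol reaction energy in electronic energy between the separate, relaxed molecules of the two sides at B3LYP-D3(BJ)/6-31G(d)//B3LYP-D3(BJ)/def2-SVP in the gas phase. I note the shift: going from B3LYP-D3(BJ)/def2-SVP to B3LYP-D3(BJ)/6-31G(d)//B3LYP-D3(BJ)/def2-SVP, in electronic energy in the gas phase, moves the barrier, counted from the reactant at its lowest located minimum, by 0.5 kcal/mol, which counts as about the same.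

Now a different functional with its own basis set. The saddle point stands at a 25.3 kcal/mol barrier in electronic energy above the reactant at its lowest located minimum at PBE0-D3(BJ)/def2-TZVP//B3LYP-D3(BJ)/def2-SVP in the gas phase. For the two sides the calculation has a -0.9 kcal/mol reaction energy in electronic energy between the separate, relaxed molecules of the two sides at PBE0-D3(BJ)/def2-TZVP//B3LYP-D3(BJ)/def2-SVP in the gas phase. Going from B3LYP-D3(BJ)/def2-SVP to PBE0-D3(BJ)/def2-TZVP//B3LYP-D3(BJ)/def2-SVP, in electronic energy in the gas phase, raises the barrier, counted from the reactant at its lowest located minimum, by 1.8 kcal/mol.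

Two levels remain, and they share one functional. I take the triple-split basis set with diffuse functions here. The step carries a 26.6 kcal/mol barrier in electronic energy above the reactant at its lowest located minimum at ωB97X-D/6-311+G(d,p)//B3LYP-D3(BJ)/def2-SVP in the gas phase. The reaction comes with a -2.0 kcal/mol reaction energy in electronic energy between the separate, relaxed molecules of the two sides at ωB97X-D/6-311+G(d,p)//B3LYP-D3(BJ)/def2-SVP in the gas phase. Going from B3LYP-D3(BJ)/def2-SVP to ωB97X-D/6-311+G(d,p)//B3LYP-D3(BJ)/def2-SVP, in electronic energy in the gas phase, raises the barrier, counted from the reactant at its lowest located minimum, by 3.1 kcal/mol.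

The last level has the basis set of the geometry's own level. I write down a 29.9 kcal/mol barrier in electronic energy above the reactant at its lowest located minimum at ωB97X-D/def2-SVP//B3LYP-D3(BJ)/def2-SVP in the gas phase. Beside it goes a 3.3 kcal/mol reaction energy in electronic energy between the separate, relaxed molecules of the two sides at ωB97X-D/def2-SVP//B3LYP-D3(BJ)/def2-SVP in the gas phase. Going from B3LYP-D3(BJ)/def2-SVP to ωB97X-D/def2-SVP//B3LYP-D3(BJ)/def2-SVP, in electronic energy in the gas phase, raises the barrier, counted from the reactant at its lowest located minimum, by 6.4 kcal/mol.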